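Student: If I know the median barrier of a class of reactions, how near does that bring me to the barrier of one reaction I have drawn myself?

Tutor: You are asking how far a class's median can stand in for one of its members. Let us take your drawing and walk through it, beginning with what the structures show.

The starting molecule is `O[C:6]1([C:7]#[N:8])CC1`. C6 is a carbon of a three-membered carbon ring; it bears a hydroxyl group and a cyano group, and the cyano group is attached through its carbon, C7. The product is `O[C:6]1([N+:8]#[C-:7])CC1`. The ring and the hydroxyl group are drawn as they were. The two-atom unit has turned round, and it is now held through N8, which is drawn with a positive formal charge, while C7 is the free end with a negative one. Reading the two drawings against one another gives the list of changes. C6-N8 forms. C6-C7 breaks. C7 and N8 stay joined to one another throughout, so at the saddle point C6, C7 and N8 form a ring of three atoms.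

Now the class. What makes a set of reactions one class, and over which reactions are its numbers counted? The members of the class share this much: C6-N8 forms, and C6-C7 breaks, from one reactant molecule, in the data set of Grambow, Pattanaik and Green, computed anew at B3LYP-D3(BJ)/def2-SVP. Nothing else is shared by rule. The numbers of the class are counted over 49 of the reactions of this class from the data set of Grambow, Pattanaik and Green that we have computed anew, drawn by lot, each with a path of our own that joins its two ends.

Before an energy is named, its convention has to be fixed: barriers are counted from the minimum at the reactant end of the path; unless something else is named they are given in electronic energy, in the gas phase, at ωB97M-V/def2-TZVP//B3LYP-D3(BJ)/def2-SVP.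

With that settled, the anchor of the class is a median barrier of the class of 58.4 kcal/mol in electronic energy above the minimum at the reactant end of the path. Beside it stands a median reaction energy of the class of 20.3 kcal/mol in electronic energy. A median is a number of the set; it is not a calculation of your reaction.

How does the median serve for your molecule? Here the class card's estimate of 58.4 kcal/mol for the barrier in electronic energy above the minimum at the reactant end of the path at ωB97M-V/def2-TZVP//B3LYP-D3(BJ)/def2-SVP in the gas phase, made without this reaction, came out 3.5 kcal/mol too high. How reliable is such a stand-in over the whole set? That is tested by leaving members out, which yields a mean absolute error of 6.3 kcal/mol for the card's own estimate of the barrier in electronic energy (the median of the other members), each member left out in turn. Counted another way, for 45% of the members the left-out estimate lies within two kcal/mol of the calculated barrier.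

Now your reaction's own energies. For the turning of the cyano group on C6 the calculation finds a 54.9 kcal/mol barrier in electronic energy above the minimum at the reactant end of the path at ωB97M-V/def2-TZVP//B3LYP-D3(BJ)/def2-SVP in the gas phase. The two ends of the path are separated by a reaction energy of 17.9 kcal/mol in electronic energy between the minima at the two ends of the path at ωB97M-V/def2-TZVP//B3LYP-D3(BJ)/def2-SVP in the gas phase. As to where the saddle point lies along the path, this is a central transition state.

The same game can be played with the geometry of the three-atom ring. How long are the two changing bonds at the saddle points of the set? The class has a median C6-N8 length of 1.85 Å at the transition states of the class and a median C6-C7 length of 1.80 Å. For the forming bond, the class card's estimate of 1.85 Å for C6-N8 at the transition state, made without this reaction, came out 0.02 Å too short. For the breaking bond, the class card's estimate of 1.80 Å for C6-C7 at the transition state, made without this reaction, came out 0.06 Å too long. The optimised saddle point of your own reaction has C6-N8 at 1.87 Å and C6-C7 at 1.74 Å at the transition state.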